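`CC[C:8]#[N+:6][O-:1].O=C1C=CC(=O)[CH:5]=[C:2]1Cl`

Five atoms make up the ring in which everything happens here: O1, N6 and C8 from the nitrile oxide, C5 and C2 from the quinone. The nitrile oxide is `CC[C:8]#[N+:6][O-:1]`, with an ethyl group on C8, a formal positive charge on N6 and a formal negative charge on O1. The quinone is `O=C1C=CC(=O)[CH:5]=[C:2]1Cl`. Its reacting double bond joins C5, which carries a hydrogen, to C2, which carries the chlorine. Each of these two carbons sits next to one of the carbonyl groups. The other double bond of the quinone ring has only hydrogens on it and takes no part in this reaction.

The product is `CC[C:8]1=[N:6][O:1][C@:2]2(Cl)C(=O)C=CC(=O)[C@H:5]12`. Reading from one drawing to the other, two bonds form. C8-C5 forms between the nitrile carbon and the carbon that holds the hydrogen. O1-C2 forms between the oxide oxygen and the carbon that holds the chlorine. The C8-N6 triple bond drops to a double bond, and C5-C2 drops to a single bond. The new five-membered ring is fused to the six-membered ring of the quinone, and C2 ends up holding chlorine, oxygen and two carbons.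

The drawings leave several things open. How high is the barrier? Where on the way from reactants to product does the top of the climb lie? Do the carbon-carbon bond and the carbon-oxygen bond close in step, or does one of them go ahead of the other?

Some conventions come in here: the level is B3LYP-D3(BJ)/def2-SVP in the gas phase and the energies are given in electronic energy, unless something else is named; a barrier is counted from the complex of the two partners. Also, the bond orders are of Wiberg's kind, in the IAO basis.

The place to start looking is the climb, with an eye on the two gaps that have to close, one at the hydrogen-bearing carbon and one at the chlorine-bearing carbon. In the calculation, 24% into the stretch of the path in which the bonds change, the electronic energy at B3LYP-D3(BJ)/def2-SVP in the gas phase stands at 13.3 kcal/mol above the complex of the two partners; C8-C5 is 2.22 Å long (bond order 0.22), O1-C2 is 2.39 Å long (0.14).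

The top of the climb comes next. The computed path has a barrier in electronic energy above the complex of the two partners at B3LYP-D3(BJ)/def2-SVP in the gas phase that comes to 14.4 kcal/mol. A second functional on the same geometries returns a barrier in electronic energy above the complex of the two partners at ωB97M-V/def2-TZVP//B3LYP-D3(BJ)/def2-SVP in the gas phase that comes to 16.6 kcal/mol. As for its place on the way, the transition state comes at 33% of the stretch of the path in which the bonds change.

That leaves the question of sequence for the two new bonds. According to the calculation, along the path C8-C5 changes before O1-C2.

What remains is the product end of the path. There the things to check are the same two distances as on the climb, along with the energy counted against the complex of the two partners. At that end, 98% into the stretch of the path in which the bonds change, the electronic energy at B3LYP-D3(BJ)/def2-SVP in the gas phase stands at 20.4 kcal/mol below the complex of the two partners; C8-C5 is 1.53 Å long (bond order 0.94), O1-C2 is 1.53 Å long (0.87).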